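Groups first, in `C[C:8](=[CH2:1])[C:4](O)=[CH2:5]>>C[C:8]1=[C:4](O)[CH2:5][CH2:1]1`: C8 carries a methyl group, C4 carries a hydroxyl group, and C1 and C5 are methylene ends with two hydrogens each. The class of this step gathers steps that start from one molecule, drawn from a public data set and recomputed alike, in each of which, as here, a carbon-carbon bond forms, a carbon-carbon single bond becomes a double bond and two carbon-carbon double bonds become single bonds. Of a structure only the changing bonds, and which of them have an atom in common, decide on membership; 10 non-hydrogen atoms is the largest member's size. The reactant is an open-chain diene with the hydroxyl on one inner carbon and the methyl on the other. Its two carbon-carbon double bonds are C8-C1 and C4-C5, linked through the C4-C8 single bond, and C4 is an enol carbon. The four carbons run as a chain from C1 through C8 and C4 to C5, and in the reactant no bond joins C1 to C5. In this step, C5-C1 forms as a new carbon-carbon single bond. C4-C5 drops to a single bond, C8-C1 drops to a single bond, and C4-C8 rises to a double bond. At the saddle point the reacting atoms form a ring of four atoms. What is new in the product `C[C:8]1=[C:4](O)[CH2:5][CH2:1]1` is a four-membered carbon ring, a cyclobutene: its double bond carries the hydroxyl on C4 and the methyl on C8, and C1 and C5 are now ring methylene carbons. The geometries come from B3LYP-D3(BJ)/def2-SVP; the barriers, electronic energies in the gas phase, count from the minimum at the reactant end of the path. The barrier of this step: 44.4 kcal/mol at M06-2X/def2-TZVP; 43.3 kcal/mol at ωB97M-V/def2-TZVP; the move, -1.1 kcal/mol. Among the 388 steps of its class computed alike the median move is -1.5 kcal/mol; between -1.9 kcal/mol and -1.1 kcal/mol lie eight of ten: this step lies at the upper edge of that span. Add the class's median to a barrier at M06-2X/def2-TZVP: in eight of ten or more of these steps the sum lay within 0.4 kcal/mol of the barrier at ωB97M-V/def2-TZVP; on a next step of the class allow for as much. For this step the sum of 44.4 kcal/mol and the median is 42.9 kcal/mol; the barrier at ωB97M-V/def2-TZVP is 43.3 kcal/mol, 0.4 kcal/mol away, within the allowance; without the median the distance is 1.1 kcal/mol. The 388 steps counted include this step.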